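The forecaster saw the structures and the bonds that change. It saw no number of the calculation.

The step as drawn is `CCC(=O)[C:8]1=[C:6](C(=O)OC)[C:2](=[O:3])[C:9](=[O:10])[N:4]1C>>CCC(=O)/[C:8]([C:6](C(=O)OC)=[C:2]=[O:3])=[N:4]\C.[C-:9]#[O+:10]`. As drawn, from left to right, this step is a loss of carbon monoxide from a pyrrole-2,3-dione to an imidoylketene.

What does the drawing show? The ring has five atoms: N4, C8, C6, C2 and C9. N4 carries a methyl group and is bonded to both C8 and C9. C8 carries a propanoyl group, C6 carries the ester group, and these two carbons share the ring's carbon-carbon double bond. C2 bears the carbonyl oxygen O3 and C9 bears the carbonyl oxygen O10. The two carbonyl carbons stand side by side.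

What must happen to these bonds? N4-C9 breaks and C9-C2 breaks, and C9 leaves with O10 as carbon monoxide, with C9-O10 rising from a double to a triple bond. In the remaining chain, N4-C8 rises to a double bond, C6-C8 drops to a single bond and C2-C6 rises to a double bond. The chain then carries a ketene end at C2 and an imine at C8.

How would the two breaking bonds share the work? The forecaster reasoned that C9-C2 would be weak because two adjacent carbonyl carbons would both be electron-poor. It reasoned that donation from the nitrogen lone pair would strengthen the amide-type bond N4-C9. The forecaster expected a saddle point with C9-C2 largely broken and N4-C9 only modestly stretched. The forecaster pictured C9 hanging on to the nitrogen as a carbon monoxide-like fragment that would slip away afterward.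

Where along the path would the saddle point sit, and how high? The forecaster reasoned that a conjugated ring on one side and reactive ketene and imine fragments on the other would place it central. The forecaster concluded that the barrier would be accessible.

Now the calculation. The saddle point of this step has a single imaginary frequency of 189i cm-1. The path has a single stage. Of the stretching of the two breaking bonds in the imaginary mode, C9-C2 makes up 62%.

What are the lengths of the two breaking bonds? The optimised structures have an N4-C9 distance of 1.40 Å at the reactant end of the path, and then an N4-C9 distance of 2.12 Å at the transition state. The forecast of 1.55 Å for N4-C9 is 0.57 Å shorter than the calculated value.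

The carbon-carbon bond of the ring comes next. Its path runs from a C9-C2 distance of 1.57 Å at the reactant end of the path to a C9-C2 distance of 2.34 Å at the transition state. The forecast of 2.15 Å for C9-C2 is 0.19 Å shorter than the calculated value.

What happens to the charges on the three atoms of these two bonds? The bond orders are of Wiberg's kind, in the IAO basis and the charges are IAO charges, at B3LYP-D3(BJ)/def2-SVP. The nitrogen N4 carries -0.14 e on N4 at the reactant end of the path, and then -0.22 e on N4 at the transition state. The departing carbon C9 has 0.38 e on C9 at the reactant end of the path, and then 0.17 e on C9 at the transition state. The carbon that stays in the chain, C2, has 0.31 e on C2 at the reactant end of the path, and then 0.47 e on C2 at the transition state.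

How high is the climb to this saddle point? The level is ωB97M-V/def2-TZVP//B3LYP-D3(BJ)/def2-SVP in the gas phase and the energies are given in electronic energy, unless something else is named; a barrier is counted from the minimum at the reactant end of the path. On the geometries optimised at B3LYP-D3(BJ)/def2-SVP, the saddle point's and those of the minima on both sides, the barrier in electronic energy above the minimum at the reactant end of the path in the gas phase comes to 42.9 kcal/mol at B3LYP-D3(BJ)/def2-SVP, 39.5 kcal/mol at M06-2X/def2-TZVP, 46.1 kcal/mol at PBE0-D3(BJ)/def2-TZVP, 43.8 kcal/mol at ωB97X-D/def2-TZVP and 39.9 kcal/mol at ωB97M-V/def2-TZVP. The blind forecast of 30.0 kcal/mol for the barrier in electronic energy above the minimum at the reactant end of the path at ωB97M-V/def2-TZVP//B3LYP-D3(BJ)/def2-SVP in the gas phase lies 9.9 kcal/mol under the calculated value.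

What lies between the two ends of the step? The calculation arrives at a reaction energy of 24.8 kcal/mol in electronic energy between the minima at the two ends of the path at ωB97M-V/def2-TZVP//B3LYP-D3(BJ)/def2-SVP in the gas phase.

What does a continuum medium do to the climb? Going from the gas phase to a conductor-like polarizable continuum model of toluene at B3LYP-D3(BJ)/def2-SVP, in electronic energy, raises the barrier, counted from the reactant at its lowest located minimum, by 2.6 kcal/mol. Going from the gas phase to the SMD (solvation model based on density) continuum model of toluene at B3LYP-D3(BJ)/def2-SVP, in electronic energy, raises the barrier, counted from the reactant at its lowest located minimum, by 4.3 kcal/mol. Going from the gas phase to a conductor-like polarizable continuum model of acetonitrile at B3LYP-D3(BJ)/def2-SVP, in electronic energy, raises the barrier, counted from the reactant at its lowest located minimum, by 4.8 kcal/mol. Going from the gas phase to the SMD (solvation model based on density) continuum model of acetonitrile at B3LYP-D3(BJ)/def2-SVP, in electronic energy, raises the barrier, counted from the reactant at its lowest located minimum, by 6.7 kcal/mol.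

The last question is how far the bonding has travelled at the saddle point. The bond order of C9-C2 at the transition state, 0.21, is smaller than that of N4-C9, 0.29. Within the chain that stays behind, the structure has N4-C8 with a bond order of 1.75 at the transition state, C2-C6 with a bond order of 1.42 and C6-C8 with a bond order of 1.09. The two carbonyl groups show C9-O10 with a bond order of 2.34 and C2-O3 with a bond order of 2.07. Along the two breaking bonds, N4-C9 has covered 73% of the way to its product bond order, and C9-C2 has covered 76% of the way to its product bond order. The two breaking bonds have made 75% of their change in bond order on average. The blind forecast that the transition state would be central does not hold: the saddle point is late.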